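`C[C:8](C)=[N+:2](C(F)(F)F)[BH3-:3]`

Notes to self, so I can find this again. Start on the left side of the drawing. N2 carries the trifluoromethyl group and a formal plus charge. It is joined to C8 by a double bond and to B3 by a single bond. C8 carries two methyl groups and no hydrogen. B3 carries three hydrogens, H3 among them, and a formal minus charge.

The step as drawn: `C[C:8](C)=[N+:2](C(F)(F)F)[BH3-:3]>>C[CH:8](C)[N:2](C(F)(F)F)[BH2:3]`. Reading across, H3 leaves B3 and ends up on C8. H3-C8 forms, B3-H3 breaks, and C8-N2 drops to a single bond. On the right, N2 and B3 carry no formal charge. As drawn, from left to right, this step is a hydride shift from boron to carbon in the Lewis adduct of a borane and an imine. The step starts from the Lewis adduct of the borane and the imine, and the B-N bond stays; the saddle point and the path are computed here for that adduct alone, in the gas phase.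

The saddle point and the minima on both sides were optimised at B3LYP-D3(BJ)/def2-SVP, in the gas phase. Every other level in these notes is a single point on those geometries. Two things to pin down: how high is the barrier for H3 to pass from B3 to C8, and how far does the number differ from level to level?

One convention for everything below: what follows is electronic energy at B3LYP-D3(BJ)/def2-SVP in the gas phase, with each barrier counted from the reactant at its lowest located minimum, wherever nothing else is named.

The step costs a barrier of 17.0 kcal/mol at B3LYP-D3(BJ)/def2-SVP in the gas phase, in electronic energy, above the reactant at its lowest located minimum. Now the single points on the same basis set. The calculation arrives at a barrier of 17.5 kcal/mol at B3LYP/def2-SVP//B3LYP-D3(BJ)/def2-SVP in the gas phase, in electronic energy, above the reactant at its lowest located minimum. Beside it stands a barrier of 16.7 kcal/mol at ωB97X-D/def2-SVP//B3LYP-D3(BJ)/def2-SVP in the gas phase, in electronic energy, above the reactant at its lowest located minimum. Two levels remain, each with a basis set of its own. One of them yields a barrier of 18.1 kcal/mol at M06-2X/6-31G(d)//B3LYP-D3(BJ)/def2-SVP in the gas phase, in electronic energy, above the reactant at its lowest located minimum. The other yields a barrier of 16.5 kcal/mol at ωB97M-V/def2-TZVP//B3LYP-D3(BJ)/def2-SVP in the gas phase, in electronic energy, above the reactant at its lowest located minimum.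

What about the product end of the path? The step ends with a -34.0 kcal/mol reaction energy at B3LYP-D3(BJ)/def2-SVP in the gas phase, in electronic energy, between the reactant and the product, each at its lowest located minimum. Same order of levels from here on. Next comes a -34.1 kcal/mol reaction energy at B3LYP/def2-SVP//B3LYP-D3(BJ)/def2-SVP in the gas phase, in electronic energy, between the reactant and the product, each at its lowest located minimum. Then there is a -36.9 kcal/mol reaction energy at ωB97X-D/def2-SVP//B3LYP-D3(BJ)/def2-SVP in the gas phase, in electronic energy, between the reactant and the product, each at its lowest located minimum. The two levels with their own basis sets give a -35.5 kcal/mol reaction energy at M06-2X/6-31G(d)//B3LYP-D3(BJ)/def2-SVP in the gas phase, in electronic energy, between the reactant and the product, each at its lowest located minimum and a -34.5 kcal/mol reaction energy at ωB97M-V/def2-TZVP//B3LYP-D3(BJ)/def2-SVP in the gas phase, in electronic energy, between the reactant and the product, each at its lowest located minimum.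

Back to the barrier, and to how each level stands against the geometry's own. Begin with the dispersion term: at B3LYP-D3(BJ)/def2-SVP, in electronic energy, the D3(BJ) dispersion term moves the barrier, counted from the reactant at its lowest located minimum, by 0.5 kcal/mol: the two values count as about the same. For the other single point on the shared basis set, with B3LYP-D3(BJ)/def2-SVP as the reference, ωB97X-D/def2-SVP//B3LYP-D3(BJ)/def2-SVP moves the barrier, counted from the reactant at its lowest located minimum, by no more than 0.3 kcal/mol, in electronic energy in the gas phase: the two values count as about the same. On to the remaining pair. For the one of these taken up above, with B3LYP-D3(BJ)/def2-SVP as the reference, M06-2X/6-31G(d)//B3LYP-D3(BJ)/def2-SVP gives a barrier, counted from the reactant at its lowest located minimum, that is 1.1 kcal/mol higher, in electronic energy in the gas phase. And for the last one, with B3LYP-D3(BJ)/def2-SVP as the reference, ωB97M-V/def2-TZVP//B3LYP-D3(BJ)/def2-SVP moves the barrier, counted from the reactant at its lowest located minimum, by no more than 0.5 kcal/mol, in electronic energy in the gas phase: the two values count as about the same.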